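Look at the reaction as drawn, and start with the groups around its reacting atoms: `Fc1ccc([C:4]#[N+:2][CH2-:7])cc1.C/[CH:9]=[CH:1]\C=O>>C[C@@H:9]1[CH2:7][N:2]=[C:4](c2ccc(F)cc2)[C@@H:1]1C=O`. The step drawn here, read from left to right, is a 1,3-dipolar cycloaddition of a nitrile ylide to an alkene.

What sits at C4 on the left? You find an aryl group there, a benzene ring with a fluorine para to C4. C4 is joined to N2 by a triple bond, and N2 bears the formal plus charge. C7 is the methylene end of the ylide `[CH2-][N+]#Cc1ccc(F)cc1`: it carries two hydrogens and the formal minus charge.

And the partner, `C/[CH:9]=[CH:1]\C=O`? It is a chain of four carbons with the double bond C1-C9 in the middle and an aldehyde at one end. C1 carries the formyl group and one hydrogen; C9 carries a methyl group and one hydrogen. As drawn, the formyl and methyl groups stand on the same side of that double bond.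

Which bonds are new on the right? Two: C4-C1 forms, and C7-C9 forms. What is gone? C1-C9 drops to a single bond, and the triple bond between C4 and N2 is a double bond in the product. The formal charges on N2 and C7 are gone as well.

What, then, is the product `C[C@@H:9]1[CH2:7][N:2]=[C:4](c2ccc(F)cc2)[C@@H:1]1C=O`? It is a neutral molecule with a five-membered ring that holds one nitrogen. C7 stands in that ring between N2 and C9, and C4 between N2 and C1. C1 and C9 are stereocentres, each with one hydrogen.

Both levels are run on one set of geometries, from B3LYP-D3(BJ)/def2-SVP; by reaction energy is meant the difference between the separate, relaxed molecules of the two sides; electronic energies in the gas phase are used throughout. At M06-2X/def2-TZVP this step's reaction energy is -71.7 kcal/mol; at ωB97M-V/def2-TZVP it is -75.3 kcal/mol; that is a shift of -3.6 kcal/mol. Within the class, over 262 counted steps, the same change of level shifts the reaction energy by -3.8 kcal/mol in the median, by -4.3 kcal/mol to -3.4 kcal/mol in eight of ten; among those counted, this step lies inside that span. For a further step in this class, the estimate of the reaction energy at ωB97M-V/def2-TZVP is the value at M06-2X/def2-TZVP less 3.8 kcal/mol, usually to within 0.5 kcal/mol (how far that span reaches from its median); it is the shift's spread that the margin measures: how near either level comes to the true value is another matter. On this step: -71.7 kcal/mol less 3.8 kcal/mol gives -75.5 kcal/mol, against -75.3 kcal/mol at ωB97M-V/def2-TZVP, a gap of 0.2 kcal/mol, inside the margin.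

How often such an estimate holds was counted on some computed cases of the class; for further cases it may hold less often.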